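`COc1ccc(/[C:3](=[CH:7]/[CH-:4][N+:8]#[C:9]C)[CH3:5])cc1`

A: The one change is the group on C3: a 4-methoxyphenyl group in `COc1ccc(/[C:3](=[CH:7]/[CH-:4][N+:8]#[C:9]C)[CH3:5])cc1>>COc1ccc([C:3](/[CH:7]=[CH:4]\[N:8]=[CH:9]\C)=[CH2:5])cc1`, a dimethoxymethyl group in `COC(OC)/[C:3](=[CH:7]/[CH-:4][N+:8]#[C:9]C)[CH3:5]>>COC(OC)[C:3](/[CH:7]=[CH:4]\[N:8]=[CH:9]\C)=[CH2:5]`. Every other atom of the two reactions is shared.

B: Where does that group stand relative to the reacting atoms?

A: H5 moves from C5 to C9. C5 is the methyl carbon on C3, so the group sits next to the atom that gives up H5. C3 is also double-bonded to C7. C4 carries the formal negative charge and N8 the formal positive charge, and N8 is triple-bonded to C9. C9 stands at the other end of the chain, reached through C7, C4 and N8. As drawn, C5-C3 rises to a double bond, C3-C7 drops to a single bond, C7-C4 rises to a double bond and N8-C9 drops to a double bond.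

B: Then three questions. How high is the barrier with each group? What does each transition state look like? Where does each step end?

A: For the energies, unless something else is named, barriers are counted from the minimum at the reactant end of the path and given in electronic energy, in the gas phase, at ωB97M-V/def2-TZVP//B3LYP-D3(BJ)/def2-SVP. On the barrier, from the dimethoxymethyl member to the 4-methoxyphenyl member the barrier in electronic energy above the minimum at the reactant end of the path at ωB97M-V/def2-TZVP//B3LYP-D3(BJ)/def2-SVP in the gas phase goes down by 2.3 kcal/mol, from 14.1 kcal/mol to 11.8 kcal/mol.

B: Now the transition states. Start with H5-C5, the bond beside the group, then take H5-C9.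

A: Bond orders are Wiberg bond orders in the IAO basis, at B3LYP-D3(BJ)/def2-SVP. At the transition state of the dimethoxymethyl member, H5-C5 and H5-C9 are about equally far along, and at the transition state of the 4-methoxyphenyl member, H5-C5 and H5-C9 are about equally far along.

B: And set side by side, bond by bond?

A: The two members are about the same in the mean share of their change in bond order that the two forming and breaking bonds have made, the share of its change in bond order that H5-C9 has made, the share of its change in bond order that H5-C5 has made and the synchronicity, all at the transition state.

B: Where on the path does each saddle point stand?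

A: The transition state is central in both members.

B: What about the products?

A: They are `[CH2:5]=[C:3](/[CH:7]=[CH:4]\[N:8]=[CH:9]\C)c1ccc(OC)cc1` and `[CH2:5]=[C:3](/[CH:7]=[CH:4]\[N:8]=[CH:9]\C)C(OC)OC`, with the former H5 on C9 and C5 now a methylene end. Between the two ends of the path, the reaction energy in electronic energy between the minima at the two ends of the path at ωB97M-V/def2-TZVP//B3LYP-D3(BJ)/def2-SVP in the gas phase for the 4-methoxyphenyl member, -24.7 kcal/mol, is lower than that for the dimethoxymethyl member, -22.7 kcal/mol.

B: Does the calculation hold any other barrier figures for the pair?

A: The dimethoxymethyl reaction has a barrier for the dimethoxymethyl member of 11.8 kcal/mol in electronic energy above the minimum at the reactant end of the path at B3LYP-D3(BJ)/def2-SVP in the gas phase, and beside it stands a barrier for the 4-methoxyphenyl member of 9.9 kcal/mol in electronic energy above the minimum at the reactant end of the path at B3LYP-D3(BJ)/def2-SVP in the gas phase.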